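The question is what the exchange of one ring substituent does to the barrier and to the transition state of two related reactions.

Both reactions start from a benzene ring that carries an allyl ether, and both use one set of reacting atoms, drawn for the isopropoxy member as `CC(C)Oc1c[cH:5][cH:3][cH:4][c:6]1[O:8][CH2:10][CH:9]=[CH2:1]>>CC(C)OC1=C[CH:5]=[CH:3][C@H:4]([CH2:1][CH:9]=[CH2:10])[C:6]1=[O:8]` and for the methoxymethyl member as `COC[c:2]1[c:6]([O:8][CH2:10][CH:9]=[CH2:1])[cH:4][cH:3][cH:5][cH:7]1>>COC[C:2]1=[CH:7][CH:5]=[CH:3][C@@H:4]([CH2:1][CH:9]=[CH2:10])[C:6]1=[O:8]`. In each, C4-C1 forms and O8-C10 breaks. The allyl unit ends up on C4, now a ring carbon with a hydrogen and a new carbon substituent, and C6 ends up as a ketone carbon. C6-O8 rises to a double bond, C10-C9 rises to a double bond, and C9-C1 drops to a single bond. In the ring, C4-C6 and C4-C3 drop to single bonds, and C3-C5 rises to a double bond. The atoms C1, C9, C10, O8, C6 and C4 make up the six-membered ring of the transition state.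

One group differs. It stands on the second ring neighbour of C6, the one that is not C4. In the isopropoxy member it is joined to that ring carbon through an oxygen atom, and in the methoxymethyl member through a methylene carbon, with the ring carbon labelled C2. That ring carbon gains and loses no bond, and it is bonded to neither O8 nor C4. Both of these stand on C6, between the group's ring carbon and the bonds that form and break. The group therefore sits further off, two bonds from O8 and two from C4.

Two things are open. Does a group in this position reach the barrier? And does it reach the breaking bond O8-C10 or the forming bond C4-C1 at the saddle point?

For the energies, what follows is electronic energy at ωB97M-V/def2-TZVP on geometries from B3LYP-D3(BJ)/def2-SVP in the gas phase wherever nothing else is named, with each barrier counted from the reactant at its lowest located minimum. Now the barrier: from the methoxymethyl member to the isopropoxy member the barrier in electronic energy above the reactant at its lowest located minimum at ωB97M-V/def2-TZVP//B3LYP-D3(BJ)/def2-SVP in the gas phase goes down by 1.7 kcal/mol, from 39.8 kcal/mol to 38.1 kcal/mol.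

For the saddle points, bond orders are Wiberg bond orders in the IAO basis, at B3LYP-D3(BJ)/def2-SVP. O8-C10 is the bond to ask about, with its oxygen on C6, and C4-C1 is then measured against it. At the transition state of the methoxymethyl member, O8-C10 is further along than C4-C1. For the other member, at the transition state of the isopropoxy member, C4-C1 is less advanced than O8-C10. Along the path, the transition state is central in both members. Setting the two saddle points side by side, the two members are about the same in the C4-C1 distance, the O8-C10 distance, the mean share of their change in bond order that the two forming and breaking bonds have made and the synchronicity, all at the transition state.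

The step ends at the ring ketone, and there the reaction energy in electronic energy between the separate, relaxed molecules of the two sides at ωB97M-V/def2-TZVP//B3LYP-D3(BJ)/def2-SVP in the gas phase for the methoxymethyl member, 7.7 kcal/mol, and that for the isopropoxy member, 7.3 kcal/mol, are about the same. The method that supplied the geometries has its own pair of barriers, and the barrier in electronic energy above the reactant at its lowest located minimum at B3LYP-D3(BJ)/def2-SVP in the gas phase for the isopropoxy member, 31.9 kcal/mol, is lower than that for the methoxymethyl member, 33.4 kcal/mol.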